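The question: for the reaction `Fc1c(F)c(F)c([N:1]=[N+:3]=[N-:9])c(F)c1F.O=[N+]([O-])[C:2]1=[CH:7]CCC1>>O=[N+]([O-])[C@:2]12CCC[C@H:7]1[N:1](c1c(F)c(F)c(F)c(F)c1F)[N:3]=[N:9]2`, which bonds change, what does the transition state look like, and how high is the barrier?

The forecaster could see the structures, the bonds that change, the level, the medium and the question, and it could see no number of the calculation. As drawn, from left to right, this step is a 1,3-dipolar cycloaddition of an azide to an alkene. Partner A is `[N-:9]=[N+:3]=[N:1]c1c(F)c(F)c(F)c(F)c1F`, which bears N1, N3 and N9, and partner B is `O=[N+]([O-])[C:2]1=[CH:7]CCC1`, which bears C2 and C7. N1 bears the pentafluorophenyl ring and N9 is the free end of the azide. C2 bears the nitro group, C7 bears a hydrogen, and the two are joined by the ring double bond. Two bonds must form, N1-C7 and N9-C2, and the C7-C2 and N1-N3 double bonds each drop to a single bond.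

From these structures the forecaster reasoned that the nitro group would make C7 strongly electrophilic. It reasoned that N1 should be the nucleophilic end of the azide, even with the pentafluorophenyl ring pulling some density back. The forecaster thought that N9 would be the weaker nucleophile and that C2 would be the harder carbon to reach. It expected N1-C7 to form first and N9-C2 to lag. The transition state should then have a short N1-C7 and a considerably longer N9-C2. The forecaster argued that the nitro group and the push from N1 should lower the barrier. It expected the pentafluorophenyl ring to blunt that push and the substituted ring alkene to add some cost. From that balance it guessed one figure for the barrier above the complex of the two partners. The forecaster judged that the advance of N1-C7 should make the transition state central.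

Now to the calculation, beginning with the geometry. The saddle point has a single imaginary frequency of 367i cm-1. Of the stretching of the two forming bonds in the imaginary mode, N1-C7 makes up 39%. The path runs in one stage, and along the path N1-C7 and N9-C2 change together. The optimised structure has N1-C7 at 2.11 Å at the transition state; the forecast of 2.02 Å for N1-C7 was 0.09 Å too short, which counts as a hit. The second forming bond appears with N9-C2 at 2.17 Å; the forecast of 2.60 Å for N9-C2 was 0.43 Å too long. For comparison, the finished ring has N1-C7 at 1.47 Å at the product end of the path and N9-C2 at 1.48 Å.

Bond orders tell how far each change has gone. The bond orders are of Wiberg's kind, in the IAO basis, at B3LYP-D3(BJ)/def2-SVP. The forming bonds stand at an N1-C7 bond order of 0.34 at the transition state and an N9-C2 bond order of 0.32. Among the bonds already drawn in the partners, the structure shows a C7-C2 bond order of 1.43 and an N9-N3 bond order of 2.15. N1-C7 has made 36% of its change in bond order, and N9-C2 has made 32% of its change in bond order. On average the two forming bonds stand at 34% of their change in bond order. At the transition state, N1-C7 and N9-C2 are about equally far along. Turning to the position of the saddle point on the path, the blind forecast that the transition state would be central does not hold: the transition state is early.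

The energetics come next. Unless something else is named, an energy here is an electronic energy at PBE0-D3(BJ)/def2-TZVP on geometries from B3LYP-D3(BJ)/def2-SVP in the gas phase and a barrier is counted from the complex of the two partners. Over the whole step the calculation arrives at a reaction energy of -23.3 kcal/mol in electronic energy between the minima at the two ends of the path at PBE0-D3(BJ)/def2-TZVP//B3LYP-D3(BJ)/def2-SVP in the gas phase. The frontier orbitals describe the two partners as they meet. Partner A has the HOMO of partner A at -7.0 eV at B3LYP-D3(BJ)/def2-SVP and the LUMO of partner A at -1.8 eV at B3LYP-D3(BJ)/def2-SVP. Partner B has the HOMO of partner B at -7.7 eV at B3LYP-D3(BJ)/def2-SVP and the LUMO of partner B at -2.4 eV at B3LYP-D3(BJ)/def2-SVP. The gap from the HOMO of partner A to the LUMO of partner B at B3LYP-D3(BJ)/def2-SVP, 4.5 eV, is smaller than the gap from the HOMO of partner B to the LUMO of partner A at B3LYP-D3(BJ)/def2-SVP, 5.9 eV.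

Reaching the saddle point costs each partner some distortion, and the electronic distortion energy of partner B at B3LYP-D3(BJ)/def2-SVP in the gas phase, 7.6 kcal/mol, is smaller than that of partner A, 20.1 kcal/mol. Against that cost stands an electronic interaction energy of -19.4 kcal/mol between the two distorted partners at the transition state at B3LYP-D3(BJ)/def2-SVP in the gas phase. The 20.1 kcal/mol of electronic energy to distort partner A, the 7.6 kcal/mol of electronic energy to distort partner B and the electronic interaction energy of -19.4 kcal/mol between them add up to the barrier of 8.3 kcal/mol in electronic energy above the separated molecules at B3LYP-D3(BJ)/def2-SVP in the gas phase. The height asked for in the question is a barrier of 18.4 kcal/mol in electronic energy above the complex of the two partners at PBE0-D3(BJ)/def2-TZVP//B3LYP-D3(BJ)/def2-SVP in the gas phase. The blind forecast of 15.0 kcal/mol for the barrier in electronic energy above the complex of the two partners at PBE0-D3(BJ)/def2-TZVP//B3LYP-D3(BJ)/def2-SVP in the gas phase was 3.4 kcal/mol too low.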